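`O=[c:6]1[o:5][n:4][c:1](-[c:3]2cccc(-c3ccc(F)cc3)c2)[o:8]1`

An aryl group sits on C1 and a carbonyl oxygen on C6 in the reaction as drawn, `O=[c:6]1[o:5][n:4][c:1](-[c:3]2cccc(-c3ccc(F)cc3)c2)[o:8]1>>O=[C:6]=[O:5].Fc1ccc(-c2ccc[c:3]([N:4]=[C:1]=[O:8])c2)cc1`. The step drawn here, read from left to right, is a loss of carbon dioxide from a dioxazolone to an isocyanate (the Lossen type). The reactant holds a five-membered ring that runs C6, O5, N4, C1, O8 and back to C6. C6 stands between the two ring oxygens, O5 and O8, and its third neighbour is the carbonyl oxygen. N4 stands between O5 and C1 and carries no substituent outside the ring. C1 stands between N4 and O8. Its substituent is a benzene ring attached through C3, and both positions ortho to C3 carry hydrogen. At one position meta to C3 this ring bears a second benzene ring, which has a fluorine atom para to the bond between the two rings. The fluorine and the second ring lie outside the set of bonds that change. Three bonds break: N4-O5 and C6-O8 within the five-membered ring, and C3-C1 between that ring and its aryl substituent. Breaking N4-O5 and C6-O8 cuts the ring into two fragments: one holds C6, O5 and the carbonyl oxygen, the other N4, C1 and O8. One bond forms, C3-N4, and it places the aryl group on nitrogen. In the fragment with C6, O5-C6 rises to a double bond, and C6 now bears two doubly bonded oxygens as carbon dioxide. In the fragment with C1, C1-O8 rises to a double bond, and C1 now forms the centre of the isocyanate group, between N4 and O8. Counted from the reactant at its lowest located minimum: electronic energies, gas phase, geometries from B3LYP-D3(BJ)/def2-SVP throughout. This step's barrier is 42.6 kcal/mol at B3LYP/def2-SVP and 42.3 kcal/mol at B3LYP-D3(BJ)/def2-SVP: it moves by -0.3 kcal/mol. Its class, 132 steps computed alike, has a median of -0.3 kcal/mol for that change, with eight of ten from -0.5 kcal/mol to -0.1 kcal/mol: this step lies inside that span. Add the class's median to a barrier at B3LYP/def2-SVP: in eight of ten or more of these steps the sum lay within 0.2 kcal/mol of the barrier at B3LYP-D3(BJ)/def2-SVP; on a next step of the class allow for as much. For this step too the sum came within the allowance: 42.3 kcal/mol, 0.0 kcal/mol from its barrier at B3LYP-D3(BJ)/def2-SVP.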